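`CO[CH:1]=[C:5]=O.CC(C)[CH:2]=[C:6]=O`

A methoxy group sits on C1, the terminal carbon of one ketene, whose central carbon is C5. An isopropyl group sits on C2, the terminal carbon of the other ketene, whose central carbon is C6. The reaction as drawn is `CO[CH:1]=[C:5]=O.CC(C)[CH:2]=[C:6]=O>>CO[C@H:1]1[C:5](=O)[C@H:2](C(C)C)[C:6]1=O`. The step drawn here, read from left to right, is a [2+2] cycloaddition of two ketenes to a cyclobutane-1,3-dione. The terminal carbon of each partner is joined to the central carbon of the other: C1-C6 and C5-C2 form, and C1-C5 and C2-C6 each drop to a single bond. The drawn product holds a four-membered ring with two carbonyl groups across from each other.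

From these structures alone, one would expect the substituents to shape the barrier. The forecaster reasoned that the methoxy group would push electron density onto C1 (a mistake: methoxy pushes π density towards C5, and it is the ketene oxygen that enriches C1), and that C6 would be the electrophilic site. It reasoned that C1-C6 would form first, with C5-C2 closing behind it. The forecaster expected the developing negative charge to spread onto the oxygen of the isopropyl-bearing fragment. It expected the oxygen on C1 to lower the barrier relative to unsubstituted ketenes, and it expected the isopropyl group to add some cost. For the overall energy change, the forecaster argued that two weak cumulated bonds would give way to two new carbon-carbon bonds and two ordinary ketone carbonyls. It reasoned that the four-membered ring and the two substituents would offset part of that gain. The net change should still be downhill.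

Barriers are counted from the separated molecules; unless something else is named they are given in electronic energy, in the gas phase, at ωB97M-V/def2-TZVP//B3LYP-D3(BJ)/def2-SVP. The calculation finds a barrier of 15.6 kcal/mol in electronic energy above the separated molecules at ωB97M-V/def2-TZVP//B3LYP-D3(BJ)/def2-SVP in the gas phase. The blind forecast of 27.0 kcal/mol for the barrier in electronic energy above the separated molecules at ωB97M-V/def2-TZVP//B3LYP-D3(BJ)/def2-SVP in the gas phase was 11.4 kcal/mol too high.

That count is tied to its starting point, and a second starting point is available. Beside that number stands a barrier of 20.2 kcal/mol in electronic energy above the complex of the two partners at ωB97M-V/def2-TZVP//B3LYP-D3(BJ)/def2-SVP in the gas phase. The level used for the geometries offers the same comparison of the two zeros. Counted from the complex of the two partners the barrier in electronic energy at B3LYP-D3(BJ)/def2-SVP in the gas phase is 7.3 kcal/mol higher than counted from the separated molecules. The depth of the complex is no sharp number here: in a double-zeta basis close partners borrow each other's basis functions, and that lowers both the complex and the transition state by a few kcal/mol against the separated molecules.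

What do other levels give on the same geometries? The barrier in electronic energy above the separated molecules in the gas phase, always with the saddle point and the minima on both sides as optimised at B3LYP-D3(BJ)/def2-SVP, comes to 12.2 kcal/mol at B3LYP-D3(BJ)/def2-SVP, 16.9 kcal/mol at B3LYP/6-31G(d), 14.0 kcal/mol at M06-2X/6-31G(d), 9.5 kcal/mol at PBE0-D3(BJ)/def2-SVP and 15.6 kcal/mol at ωB97M-V/def2-TZVP. Taken one at a time, set against B3LYP-D3(BJ)/def2-SVP, B3LYP/6-31G(d)//B3LYP-D3(BJ)/def2-SVP raises the barrier, counted from the separated molecules, by 4.7 kcal/mol, both in electronic energy in the gas phase. Next in the series, set against B3LYP-D3(BJ)/def2-SVP, M06-2X/6-31G(d)//B3LYP-D3(BJ)/def2-SVP raises the barrier, counted from the separated molecules, by 1.8 kcal/mol, both in electronic energy in the gas phase. Last of the three, set against B3LYP-D3(BJ)/def2-SVP, PBE0-D3(BJ)/def2-SVP//B3LYP-D3(BJ)/def2-SVP lowers the barrier, counted from the separated molecules, by 2.7 kcal/mol, both in electronic energy in the gas phase.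

There remains the other end of the step, the drawn product set against the two ketenes. Between these two sides the calculation places a reaction energy of -34.6 kcal/mol in electronic energy between the separate, relaxed molecules of the two sides at ωB97M-V/def2-TZVP//B3LYP-D3(BJ)/def2-SVP in the gas phase. The blind forecast of -26.0 kcal/mol for the reaction energy in electronic energy between the separate, relaxed molecules of the two sides at ωB97M-V/def2-TZVP//B3LYP-D3(BJ)/def2-SVP in the gas phase was 8.6 kcal/mol too high.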